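Which bonds have to be made and broken between the labelled atoms in `C[C:2](/[CH:4]=[N:6]/c1ccc(OC(F)(F)F)cc1)=[N+:3]=[N-:8]>>C[c:2]1[cH:4][n:6](-c2ccc(OC(F)(F)F)cc2)[n:8][n:3]1`?

The step drawn here, read from left to right, is a ring closure of an alpha-diazoimine to a 1,2,3-triazole.

One bond has to be made, N6-N8, and none has to be broken; the remaining changes are changes of bond order. In the reactant the heavy atoms of the reacting chain run N8, N3, C2, C4, N6. N8 is the terminal atom of the diazo group and carries the formal negative charge. N3, the central atom of that group, carries the formal positive charge and is double-bonded to both N8 and C2. C2 is the diazo carbon; besides N3 it bears a methyl group and C4. C4 is the imine carbon: it bears one hydrogen, is joined to C2 by a single bond and is joined to N6 by a double bond. N6 is the imine nitrogen, with no formal charge and no hydrogen; its remaining bond goes to a phenyl ring, which carries a trifluoromethoxy group para to N6. The two ends of the chain, N6 and N8, are the atoms that the new bond joins. N6-C4 and C2-N3 drop to single bonds, and C4-C2 rises to a double bond. The product has a new five-membered ring of C2, C4, N6, N8 and N3, and it carries no formal charges; N8 now has two ring neighbours, N3 and N6, and N6 has N8 as its third neighbour beside C4 and the phenyl ring.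

In this class one molecule passes through the saddle point; level, geometries and harmonic frequencies: B3LYP-D3(BJ)/def2-SVP; an ideal gas, 298.15 K, 1 atm; barriers count from the minimum at the reactant end of the path. The Gibbs free energy of activation is the electronic barrier plus the changes in zero-point energy and thermal enthalpy, plus the entropy term, which is minus the temperature times the change in entropy. This step's barrier: 6.8 kcal/mol in electronic energy, 7.2 kcal/mol in free energy; the correction is +0.4 kcal/mol. One molecule keeps its translation and nearly all its rotation: the entropy term alone comes to +1.2 kcal/mol. The class is counted over 38 steps: their median correction is +0.8 kcal/mol, and four in five of them fall between +0.2 kcal/mol and +1.1 kcal/mol; the step told here lies inside that range. An estimate for a further step of the class: its electronic barrier and 0.8 kcal/mol on top, give or take 0.6 kcal/mol; at least four counted steps in five bear that out. 6.8 kcal/mol plus 0.8 kcal/mol makes 7.6 kcal/mol; computed: 7.2 kcal/mol; the gap, 0.4 kcal/mol, lies inside the margin.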